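Start with what hangs on the reacting atoms in `C[C-:5]=[N+:8]=[N:2][C:6](O)=[C:7](C)C`. C5 carries one methyl group and a formal negative charge, and it is drawn with a double bond to N8, which carries the formal positive charge. N8 is drawn double-bonded to N2 as well. N2 is tied by a single bond to C6, and C6 bears the hydroxyl group. C6 is drawn double-bonded to C7, and C7 holds two methyl groups. The chain therefore reads C5, N8, N2, C6, C7, five atoms in a row with the two carbon ends unconnected.

The product is `C[C:5]1=[N:8][N:2]=[C:6](O)[C:7]1(C)C`. Here the two ends of the chain are joined, so a ring of five atoms closes. C7-C5 forms, and that is the only new bond in the drawing. C7 ends up with four carbon neighbours: its two methyl groups, C6 and C5. Around the ring the drawn bonds shift to make room. C7-C6 drops to a single bond. C6-N2 rises to a double bond. N2-N8 drops to a single bond. The formal charges on C5 and N8 are gone in the product. The hydroxyl group stays on C6 and the methyl group stays on C5 throughout.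

That leaves several things the drawings do not tell me. How wide is the gap between C5 and C7 at the start of the stretch where the bonds change, and what has the molecule already paid in energy there? How high is the top of the hill? Where on the path does that top lie? And once the ring carbon ends are close, where does the energy stand relative to the open chain?

Two conventions are needed for the answers. For energies, the level is B3LYP-D3(BJ)/def2-SVP in the gas phase and the energies are given in electronic energy, unless something else is named; a barrier is counted from the minimum at the reactant end of the path. For bonding, by bond order is meant the Wiberg bond order in the IAO basis, by charge the IAO charge.

The thing to watch at the start is the distance between the two chain ends, C5 and C7. The calculation gives that at 2% of the stretch of the path in which the bonds change the electronic energy at B3LYP-D3(BJ)/def2-SVP in the gas phase is 13.2 kcal/mol above the minimum at the reactant end of the path, with C7-C5 at 2.90 Å (bond order 0.11).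

Next comes the top of the hill. The calculation gives a barrier of 16.4 kcal/mol in electronic energy above the minimum at the reactant end of the path at B3LYP-D3(BJ)/def2-SVP in the gas phase. On the same geometries a second method gives a barrier of 15.1 kcal/mol in electronic energy above the minimum at the reactant end of the path at ωB97M-V/def2-TZVP//B3LYP-D3(BJ)/def2-SVP in the gas phase.

As for its place on the way, the transition state comes at 24% of the stretch of the path in which the bonds change. Judged by how far the bond changes have come, the transition state is early. Does the ring closure pause anywhere along the way? According to the calculation, the path runs in one stage.

What remains is the far side of the hill, where the question is again how close the two carbon ends have come and where the energy stands against the open chain. The calculation gives that at 73% of the stretch of the path in which the bonds change the electronic energy at B3LYP-D3(BJ)/def2-SVP in the gas phase is -3.3 kcal/mol above the minimum at the reactant end of the path, with C7-C5 at 1.93 Å (bond order 0.77).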